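What could the forecaster see, and what stayed hidden from it? It had the drawn structures and the list of bonds that change: `[H]/N=[C:4](/N)[NH:3][C:1]1(C)C[CH2:8]1>>[H]/N=[C:4](/N)[CH2:8]C/[C:1](C)=[N:3]\[H]`. It had no number of the calculation, no energy, no length and no bond order.

What do the structures show? In the reactant C1 carries a methyl group and belongs to a three-membered ring, with C8 as a ring neighbour. N3 joins C1 to C4, and C4 carries two further nitrogens. In the product that ring is gone, and a chain runs from C8 through one further carbon to C1. C8-C4 forms, C1-C8 breaks and N3-C4 breaks, while C1-N3 rises to a double bond.

How high should the barrier be? The forecaster pictured C8, C1, N3 and C4 as a four-membered cyclic array. It reasoned that a carbon shifting through such an array would have poor orbital overlap. The forecaster expected the amino groups on C4 and the methyl group on C1 to ease any developing charge. It argued that neither would remove the cost of breaking a carbon-nitrogen single bond and a ring bond at once. The forecaster inferred its figure for the barrier from that cost.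

How long should the changing bonds be at the saddle point? The forecaster expected the forming bond C8-C4 to be still long. It expected the breaking bond N3-C4 to be stretched but still present.

Where should the transition state lie along the path? The forecaster judged that a strong release of energy and a bond-switching geometry would leave the transition state central.

Now to the calculation, starting with the climb. Barriers are counted from the minimum at the reactant end of the path; unless something else is named they are given in electronic energy, in the gas phase, at ωB97M-V/def2-TZVP//B3LYP-D3(BJ)/def2-SVP. Keeping the structures of the saddle point and of the minima on both sides as B3LYP-D3(BJ)/def2-SVP gave them, the barrier in electronic energy above the minimum at the reactant end of the path in the gas phase is 95.6 kcal/mol at B3LYP-D3(BJ)/def2-SVP, 99.3 kcal/mol at M06-2X/def2-TZVP and 97.6 kcal/mol at ωB97M-V/def2-TZVP. The blind forecast of 50.0 kcal/mol for the barrier in electronic energy above the minimum at the reactant end of the path at ωB97M-V/def2-TZVP//B3LYP-D3(BJ)/def2-SVP in the gas phase came out 47.6 kcal/mol too low. Over the whole step the calculation finds a reaction energy of -7.4 kcal/mol in electronic energy between the minima at the two ends of the path at ωB97M-V/def2-TZVP//B3LYP-D3(BJ)/def2-SVP in the gas phase.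

Next comes the geometry, with the new bond to begin with. The path ends with C8-C4 measuring 1.52 Å at the product end of the path, and the saddle point has C8-C4 measuring 2.11 Å at the transition state. The forecast of 2.20 Å for C8-C4 came out 0.09 Å too long, which counts as a hit.

The bond to the departing carbon comes next. The path opens with N3-C4 measuring 1.39 Å at the reactant end of the path, and the saddle point has N3-C4 measuring 1.82 Å at the transition state. The forecast of 1.90 Å for N3-C4 came out 0.08 Å too long, which counts as a hit.

What of the ring bond? The optimised reactant has C1-C8 measuring 1.52 Å at the reactant end of the path, and the saddle point has C1-C8 measuring 1.97 Å at the transition state. C8-C4 at the transition state, 2.11 Å, is longer than C1-C8, 1.97 Å.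

The electrons come after the distances. Bond orders are Wiberg bond orders in the IAO basis and charges are IAO charges, at B3LYP-D3(BJ)/def2-SVP. The saddle point carries a C8-C4 bond order of 0.40 at the transition state, a C1-C8 bond order of 0.29 and an N3-C4 bond order of 0.48. The link between the methyl-bearing carbon and the nitrogen shows a C1-N3 bond order of 1.27. The bond order of N3-C4 at the transition state, 0.48, is larger than that of C1-C8, 0.29.

What of the charges on the four reacting atoms? The opening pair is 0.12 e on C1 at the reactant end of the path and 0.28 e on C1 at the transition state. The second pair is -0.36 e on N3 at the reactant end of the path and -0.49 e on N3 at the transition state. The third pair is -0.28 e on C8 at the reactant end of the path and -0.37 e on C8 at the transition state. The fourth pair is 0.35 e on C4 at the reactant end of the path and 0.36 e on C4 at the transition state.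

How far has each bond come at the saddle point? The path has a single stage. C1-C8 stands at 70% of its change in bond order at the transition state, and C8-C4 stands at 41% of its change in bond order. C1-C8 is further along than C8-C4 at the transition state. N3-C4 stands at 57% of its change in bond order at the transition state. The three forming and breaking bonds have made 56% of their change in bond order on average. The blind forecast that the transition state would be central holds: the saddle point is central.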